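The forecaster could see the two drawn structures, the named atoms and the bonds that change; it could see no energy, no length and no bond order from the calculation. The reactant is `[H]/[N:5]=[C:9](C(=C)C)\[C:4](N)=[CH:3]/[OH:2]` and the product is `C=C(C)/[C:9]([NH2:5])=[C:4](\N)[CH:3]=[O:2]`. What the drawings show can be read by anyone. H2 sits on the hydroxyl oxygen O2, which is bonded to C3. C3 is doubly bonded to C4, C4 is singly bonded to C9, and C9 is doubly bonded to the imine nitrogen N5. In the step, O2-H2 breaks and N5-H2 forms. Along the chain between the two ends, C3-O2 rises to a double bond and C4-C3 drops to a single bond. Next to these, C9-C4 rises to a double bond and C9-N5 drops to a single bond. An amino group stands on C4 and an isopropenyl group on C9, and both appear unchanged in the product. The six atoms H2, O2, C3, C4, C9 and N5 close a ring at the transition state, so the hydrogen moves within one molecule from one end of a conjugated chain to the other.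

From these structures the forecaster reasoned toward a barrier. The forecaster pictured H2 as already lying close to N5 in the reactant, so that it would only need to slide across the ring. It reasoned that the heavy atoms would scarcely have to move during the transfer. The forecaster thought that the product should lie below the reactant in energy, since the lone pair on N5 and the amino group on C4 would both push electron density toward the new carbonyl group; that premise is right for N5 but mistaken for the amino group on C4, whose lone pair pushes toward C9 instead. The forecaster concluded that a transfer of this kind should cost little energy. The forecaster inferred that the release of energy would pull the transition state toward the reactant side, and it expected an early saddle point. At that point H2 was expected to stand closer to O2 than to N5, with the old bond only somewhat stretched and the new bond still long. The bond alternation of the chain was expected to have shifted only in part.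

Now the calculation. Geometry comes before energy. The hydroxyl bond starts with O2-H2 at 0.97 Å at the reactant end of the path, and the new amine bond ends with N5-H2 at 1.01 Å at the product end of the path. Between these limits the saddle point shows N5-H2 at 1.32 Å and O2-H2 at 1.22 Å at the transition state. How far the bonds have changed is a matter of bond orders, and a convention is needed: the charges are IAO charges and the bond orders are of Wiberg's kind, in the IAO basis, at B3LYP-D3(BJ)/def2-SVP. The calculation gives O2-H2 with a bond order of 0.44 at the transition state and N5-H2 with a bond order of 0.42. On the scale of the whole change, on average the two forming and breaking bonds stand at 46% of their change in bond order. The four bonds of the chain can be read at the same point. The calculation gives C3-O2 with a bond order of 1.40 and C4-C3 with a bond order of 1.37. On the nitrogen side it gives C9-C4 with a bond order of 1.27 and C9-N5 with a bond order of 1.33. As for the course of the path, along the path the bonds change in one stage. The charges tell how the migrating atom and its acceptor look on the way. H2 carries a charge of 0.35 e on H2 at the reactant end of the path and then a charge of 0.29 e on H2 at the transition state. N5 carries a charge of -0.45 e on N5 at the reactant end of the path and then a charge of -0.57 e on N5 at the transition state.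

The energies need their convention too: barriers are counted from the minimum at the reactant end of the path; unless something else is named they are given in electronic energy, in the gas phase, at ωB97M-V/def2-TZVP//B3LYP-D3(BJ)/def2-SVP. For the height of the saddle point, on this one geometry the barrier in electronic energy above the minimum at the reactant end of the path in the gas phase comes to 16.9 kcal/mol at B3LYP-D3(BJ)/def2-SVP, 22.8 kcal/mol at M06-2X/def2-TZVP and 22.5 kcal/mol at ωB97M-V/def2-TZVP. For the balance between the two ends the calculation gives a reaction energy of -16.7 kcal/mol in electronic energy between the minima at the two ends of the path at ωB97M-V/def2-TZVP//B3LYP-D3(BJ)/def2-SVP in the gas phase.

The verdicts go item by item. On the new bond to nitrogen: the blind forecast of 1.35 Å for N5-H2 at the transition state came out 0.03 Å too long, which counts as a hit. On the old bond to oxygen: the forecast of 1.15 Å for O2-H2 came out 0.07 Å too short, which counts as a hit. On the place of the saddle point along the path: the blind forecast that the transition state would be early does not hold: the saddle point is central. On the barrier: the blind forecast of 7.0 kcal/mol for the barrier in electronic energy above the minimum at the reactant end of the path at ωB97M-V/def2-TZVP//B3LYP-D3(BJ)/def2-SVP in the gas phase came out 15.5 kcal/mol too low.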